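The ring of atoms in which the bonds change can be traced in the reaction as drawn: `c1coc([C@@H:9]([CH2:1][CH:6]=[CH2:5])[CH:4]=[CH2:8])c1>>c1coc(/[CH:9]=[CH:4]\[CH2:8][CH2:5][CH:6]=[CH2:1])c1`. The left-hand molecule is built around C9, a stereocentre as drawn, which carries one hydrogen and three different groups: a furan ring, a vinyl group made of C4 and C8, and an allyl group made of C1, C6 and C5. The furan ring has five atoms, four carbons and one oxygen. The right-hand molecule is an isomer of the left-hand one: the same atoms now form one unbranched chain on the furan ring, running C9, C4, C8, C5, C6, C1, with a double bond between C9 and C4 and a terminal double bond between C6 and C1. As drawn, the furan ring and C8 lie on the same side of the C9-C4 double bond.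

As drawn, from left to right, this step is a Cope rearrangement.

Walk along the reactant from one methylene end to the other: C8, C4, C9, C1, C6, C5. That is a chain of six carbons with a double bond at each end, C4-C8 and C5-C6, and the single bond C1-C9 in the middle. Link C8 to C5 and these six carbons close up: at the saddle point the reacting atoms form a ring of six atoms, a chair in the calculation.

C5-C8 forms, a new bond between the two methylene ends. C1-C9 breaks. C4-C8 drops to a single bond, and so does C5-C6. C9-C4 rises to a double bond, and so does C6-C1. One bond forms, one breaks, and four change their order.

Now the groups at these six atoms. C9 is the one reacting atom that bears a group other than hydrogen: the furan ring sits directly on it, in the reactant and in the product alike, and in the product it stands on the new double bond. C4 and C6 each carry one hydrogen on both sides of the reaction. C1, C5 and C8 each carry two hydrogens on both sides. C1 ends as the methylene end of the terminal double bond, while C5 and C8 end as neighbouring methylene groups in the chain.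

How far a bond has come means the share that it has made of its change in Wiberg bond order between the path's two ends; energies are electronic, at B3LYP-D3(BJ)/def2-SVP, in the gas phase, counted from the minimum at the reactant end of the path. 27.7 kcal/mol is the barrier, -7.4 kcal/mol the reaction energy. The saddle point in numbers: C5-C8 2.20 Å (bond order 0.39) and C1-C9 2.14 Å (bond order 0.43). 48%: so far, on the mean, the two forming and breaking bonds have come at the saddle point; over 509 steps of the class, computed alike, the median is 49%, and the middle eight tenths run from 47% to 53%: this step lies at the lower edge of that span, within a point of its end. Of these steps the half with a reaction energy of -2.0 kcal/mol or under has its saddle points at a median of 48%, the other half at 50%: in this class the bonds have come less far at the saddle points of the steps with the lower reaction energies; this step is of the half with the lower reaction energies. The 87 classes computed alike, cut in three by their median reaction energies: in the most downhill third (-107.9 kcal/mol to -31.5 kcal/mol) the classes' saddle points lie at a median of 27%, in the middle third at 39%, in the third at the uphill end (-9.5 kcal/mol to +39.7 kcal/mol) at 51%; this step's class, at -2.0 kcal/mol, is of the last third; for related steps textbooks know this direction, the more downhill the earlier the saddle point, as the Hammond postulate. Eight of ten or more of the steps of this step's class keep within 4 points of its median; allow for as much on a next step of the class; less far the lower that next step's reaction energy. On the same geometries the more reliable ωB97M-V/def2-TZVP gives this step a barrier of 35.7 kcal/mol.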